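`CC(C)[N:3]=[N+:2]=[N-:6].CC(=O)[C:1](C)=[CH2:8]`

An isopropyl group sits on N3 of the azide, the terminal N6 carries no substituent, and N2 stands between them. On the alkene, C1 bears a methyl group and an acetyl group, and C8 is an unsubstituted methylene end. The step joins these two molecules: `CC(C)[N:3]=[N+:2]=[N-:6].CC(=O)[C:1](C)=[CH2:8]>>CC(=O)[C@:1]1(C)[N:3](C(C)C)[N:2]=[N:6][CH2:8]1`. The step drawn here, read from left to right, is a 1,3-dipolar cycloaddition of an azide to an alkene. Two bonds form, N3-C1 and N6-C8. The atom with the isopropyl group thus meets the carbon with the acetyl group, and these two substituted atoms are neighbours in the product. There a ring of five atoms runs through C1, N3, N2, N6 and C8, and C1 is a quaternary carbon with the methyl group, the acetyl group and two ring bonds. C1-C8 drops to a single bond, and N3-N2 drops to a single bond. At the saddle point the reacting atoms form a ring of five atoms, and the shape is s-trans: the oxygen of the carbonyl group on C1 lies on the side of its bond to C1 away from the double bond C1-C8.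

How high is that saddle point, counted from what, and how far does the number move from one level of theory to another? Unless something else is named, an energy here is an electronic energy at ωB97M-V/def2-TZVP on geometries from B3LYP-D3(BJ)/def2-SVP in the gas phase and a barrier is counted from the separated molecules. For this step the calculation finds a barrier of 17.1 kcal/mol above the separated molecules, in electronic energy at ωB97M-V/def2-TZVP//B3LYP-D3(BJ)/def2-SVP in the gas phase. The separated molecules are one possible zero. The other is the complex that the two partners form, the minimum at the reactant end of the path. Counted from it, the same saddle point carries a barrier of 23.4 kcal/mol above the complex of the two partners, in electronic energy at ωB97M-V/def2-TZVP//B3LYP-D3(BJ)/def2-SVP in the gas phase. How far apart do the two zeros lie at the level of the geometries? Counted from the complex of the two partners the barrier in electronic energy at B3LYP-D3(BJ)/def2-SVP in the gas phase is 8.5 kcal/mol higher than counted from the separated molecules. The depth of the complex is no sharp number here: in a double-zeta basis close partners borrow each other's basis functions, and that lowers both the complex and the transition state by a few kcal/mol against the separated molecules.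

Now the zero stays at the separated molecules, the structures stay fixed as well, and only the level of theory changes. One set of structures, the saddle point and the minima on both sides as optimised at B3LYP-D3(BJ)/def2-SVP, gives a barrier in electronic energy above the separated molecules in the gas phase of 10.4 kcal/mol at B3LYP-D3(BJ)/def2-SVP, 18.9 kcal/mol at B3LYP/6-31G(d), 15.3 kcal/mol at B3LYP-D3(BJ)/def2-TZVP, 9.9 kcal/mol at PBE0-D3(BJ)/def2-SVP and 17.1 kcal/mol at ωB97M-V/def2-TZVP. Each value can also be set against the level that produced the geometries. In one comparison, set against B3LYP-D3(BJ)/def2-SVP, B3LYP/6-31G(d)//B3LYP-D3(BJ)/def2-SVP raises the barrier, counted from the separated molecules, by 8.5 kcal/mol; both barriers are in electronic energy in the gas phase. In a second, set against B3LYP-D3(BJ)/def2-SVP, B3LYP-D3(BJ)/def2-TZVP//B3LYP-D3(BJ)/def2-SVP raises the barrier, counted from the separated molecules, by 4.9 kcal/mol; both barriers are in electronic energy in the gas phase. In a third, set against B3LYP-D3(BJ)/def2-SVP, PBE0-D3(BJ)/def2-SVP//B3LYP-D3(BJ)/def2-SVP moves the barrier, counted from the separated molecules, by 0.5 kcal/mol: the two values count as about the same; both barriers are in electronic energy in the gas phase.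

Where does the step lead? Two levels describe the passage from one end of the path to the other. The ring closure has a reaction energy that comes to -16.5 kcal/mol between the minima at the two ends of the path, in electronic energy at B3LYP-D3(BJ)/def2-SVP in the gas phase. The path has a reaction energy that comes to -21.4 kcal/mol between the minima at the two ends of the path, in electronic energy at ωB97M-V/def2-TZVP//B3LYP-D3(BJ)/def2-SVP in the gas phase.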